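Two bonds change in `c1cncn2c1ncc2C[N:5]1CCN(CC1)c1ccc(cc1)OC.C[CH2:7][Br:2]>>C[CH2:7][N+:5]1(Cc2n3c(nc2)ccnc3)CCN(c2ccc(cc2)OC)CC1.[Br-:2]`: N5-C7 forms and C7-Br2 breaks. The drawing shows an SN2 attack on an alkyl halide by a tertiary amine.

What do the structures show? The substrate holds a six-membered ring with two nitrogen atoms. One of them carries the methoxyphenyl group. The other is N5, bonded to two ring carbons and to a methylene group on the fused two-ring unit. In the bromoethane, C7 is the methylene carbon, bonded to the methyl group and to Br2. In the product N5 bears four carbon substituents, C7 among them, and a formal positive charge, while Br2 stands alone as bromide. The left side holds two neutral molecules, the right side a cation and an anion.

How high is the saddle point between these two sides? To fix the terms, barriers count from the isolated molecules, in gas-phase electronic energy, unless noted. The geometries and energies rest on a neural network potential, OrbMol v2. On this footing the saddle point of the step shows a barrier of 27.6 kcal/mol in electronic energy above the separated molecules. The barrier rests on a single starting conformer.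

Does the kind of energy move that number? In the treatment of low modes after Grimme, the entropy of each vibration lies between that of a harmonic oscillator and that of a free rotor, the softer the vibration the closer to the rotor, while zero-point energy and enthalpy stay harmonic. The barrier measured from the isolated molecules grows by 13.7 kcal/mol as free energy (1 atm, 298 K, Grimme's treatment of low modes) is used instead of electronic energy. The step then shows a barrier of 41.3 kcal/mol in free energy above the separated molecules.

From where is the barrier counted? A second zero stands beside the separated molecules. The electronic barrier is 3.6 kcal/mol higher from the complex of both partners than from the separate molecules. For the same saddle point this gives a barrier of 31.2 kcal/mol in electronic energy above the complex of both partners. The free-energy figure on this second zero is a barrier of 33.4 kcal/mol in free energy above the two partners' complex. The potential approximates ωB97M-V in def2-TZVPD.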